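The forecaster could see the structures and the bonds that change. It could see no number of the calculation. I start where it started. The step as drawn is `Fc1cccc([CH2:7][OH:9])c1.C/[CH:8]=[N:5]/C>>Fc1cccc([CH:7]=[O:9])c1.C[CH2:8][NH:5]C`. The step drawn here, read from left to right, is an uncatalysed transfer of two hydrogens from an alcohol to an imine. Partner A is `[OH:9][CH2:7]c1cccc(F)c1`, which bears H9, H7, C7 and O9, and partner B is `C/[CH:8]=[N:5]/C`, which bears N5 and C8.

I read the atoms off. C7 carries O9 and H7, and O9 carries H9. C7 sits on a ring with a fluorine meta to it. C8 carries a methyl group and is double-bonded to N5, which carries a methyl group as well. H7-C8 and H9-N5 form. H7-C7 and O9-H9 break. C7-O9 rises to a double bond and C8-N5 drops to a single bond.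

Now the forecaster's reasoning. The forecaster reasoned that H7 would move as a hydride-like hydrogen from C7 to C8. It expected H9 to move from O9 to N5 in the same motion. It reasoned that the two motions would assist each other. It reasoned that the meta fluorine would make C7 a slightly poorer hydride donor, and that this would raise the barrier. The forecaster argued that a missing metal or acid would leave the imine unpolarized, and that the barrier would stay up. It guessed a value for the barrier above the complex. The forecaster judged the reaction to be near thermoneutral. It expected a central transition state. The forecaster thought the hydride motion would be the dominant coordinate, and that the proton would be only partly transferred at the saddle point. It expected O9-H9 to be stretched and H9-N5 to stay long.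

I turn to the calculation. The energies come next, and I fix what they mean. Barriers are counted from the complex of the two partners; unless something else is named they are given in free energy (low modes after Grimme, 1 atm), in the gas phase, at ωB97M-V/def2-TZVP//B3LYP-D3(BJ)/def2-SVP. The step carries a reaction energy of 0.3 kcal/mol in free energy (low modes after Grimme, 1 atm) between the minima at the two ends of the path at ωB97M-V/def2-TZVP//B3LYP-D3(BJ)/def2-SVP in the gas phase. The calculation gives a barrier in electronic energy above the separated molecules at B3LYP-D3(BJ)/def2-SVP in the gas phase that comes to 15.7 kcal/mol. For the barrier I came for, the computed value is a barrier in free energy (low modes after Grimme, 1 atm) above the complex of the two partners at ωB97M-V/def2-TZVP//B3LYP-D3(BJ)/def2-SVP in the gas phase that comes to 35.6 kcal/mol. The blind forecast of 36.0 kcal/mol for the barrier in free energy (low modes after Grimme, 1 atm) above the complex of the two partners at ωB97M-V/def2-TZVP//B3LYP-D3(BJ)/def2-SVP in the gas phase came out 0.4 kcal/mol too high, which counts as a hit.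

What does each partner pay at the saddle point? The electronic distortion energy of partner A at B3LYP-D3(BJ)/def2-SVP in the gas phase, 63.9 kcal/mol, is larger than that of partner B, 10.0 kcal/mol. The two partners then meet with an electronic interaction energy of -58.3 kcal/mol between the two distorted partners at the transition state at B3LYP-D3(BJ)/def2-SVP in the gas phase.

Now the proton. The optimised structures have O9-H9 at 0.99 Å at the reactant end of the path and O9-H9 at 1.39 Å at the transition state. The forecast of 1.12 Å for O9-H9 came out 0.27 Å too short. I go to the nitrogen. Here I find H9-N5 at 1.02 Å at the product end of the path and H9-N5 at 1.13 Å at the transition state. The forecast of 1.40 Å for H9-N5 came out 0.27 Å too long. The other hydrogen is next. It stands between H7-C7 at 1.27 Å and H7-C8 at 1.56 Å.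

Lengths alone leave me short of a position, so I need bond orders. The charges are IAO charges and the bond orders are of Wiberg's kind, in the IAO basis, at B3LYP-D3(BJ)/def2-SVP. The bond order of H9-N5 at the transition state, 0.62, is larger than that of H7-C8, 0.30. The bond order of H7-C7 at the transition state, 0.61, is larger than that of O9-H9, 0.27. I also note C7-O9 with a bond order of 1.28 at the transition state and C8-N5 with a bond order of 1.43. How far has each bond come? O9-H9 stands at 65% of its change in bond order, and H9-N5 stands at 64% of its change in bond order. H7-C7 stands at 36% of its change in bond order, and H7-C8 stands at 32% of its change in bond order. The proton has come further than the hydride, so the guess that the hydride motion would dominate while the proton lagged does not hold. I take the mean of the four. On average the four forming and breaking bonds stand at 49% of their change in bond order. The blind forecast that the transition state would be central holds: the saddle point is central.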